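`[CH:3]#[N+:8][NH-:4].CO/[CH:1]=[CH:2]/[N+](=O)[O-]`

Bonds C3-C2 and N4-C1 have to be made in `[CH:3]#[N+:8][NH-:4].CO/[CH:1]=[CH:2]/[N+](=O)[O-]>>CO[C@H:1]1[NH:4][N:8]=[CH:3][C@@H:2]1[N+](=O)[O-]`. As drawn, from left to right, this step is a 1,3-dipolar cycloaddition of a nitrile imine to an alkene.

One partner is the nitrile imine `[CH:3]#[N+:8][NH-:4]`, a chain of three heavy atoms. C3 is a carbon with one hydrogen, joined by a triple bond to N8. N8 bears a formal positive charge and is joined by a single bond to N4. N4 bears one hydrogen and a formal negative charge. The two charges stand on neighbouring atoms, and the molecule as a whole is neutral. Hydrogen is all that the chain carries at its two ends.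

The other partner is the alkene `CO/[CH:1]=[CH:2]/[N+](=O)[O-]`. Its double bond runs between C1 and C2, and it is drawn with the methoxy group and the nitro group on opposite sides. C1 bears the methoxy group and one hydrogen. C2 bears the nitro group and one hydrogen. The nitro group has its own pair of formal charges, and these stand unchanged on both sides of the arrow.

The labels fix the pairing as drawn. C3 is joined to C2, the carbon with the nitro group, and N4 is joined to C1, the carbon with the methoxy group. The reacting atoms are five: C3, N8 and N4 from one partner, C1 and C2 from the other.

Two bonds form, C3-C2 and N4-C1, and nothing breaks outright. C3-N8 drops to a double bond. C2-C1 drops to a single bond.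

The product `CO[C@H:1]1[NH:4][N:8]=[CH:3][C@@H:2]1[N+](=O)[O-]` has a new ring through C1, C2, C3, N8 and N4, with stereocentres at C1 and C2. The formal charges on N8 and N4 are gone.

Counted from the separated molecules; in this class two molecules meet at the saddle point; all at B3LYP-D3(BJ)/def2-SVP, geometries and harmonic frequencies too, as ideal gases at 298.15 K and 1 atm each. Added here are the changes in zero-point energy and thermal enthalpy and the entropy term, which is minus the temperature times the change in entropy. A correction of +12.5 kcal/mol leads from 2.5 kcal/mol in electronic energy to 15.0 kcal/mol in free energy. Two molecules become one unit at the saddle point, so free motion turns into vibration: the entropy term alone comes to +12.0 kcal/mol. Four in five of 176 counted reactions of the class show a correction from +12.5 kcal/mol to +14.3 kcal/mol, median +13.2 kcal/mol; here it lies at the lower end of that range. Adding 13.2 kcal/mol to the electronic barrier of each of these reactions gave the one in free energy to within 1.1 kcal/mol in at least four cases in five: the margin to keep. This reaction's own sum, 15.7 kcal/mol, misses the computed 15.0 kcal/mol by 0.7 kcal/mol: inside the margin.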